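What barrier and what transition state belong to the step `[CH:2]#[N+:8][NH-:9].CC(C)(C)[CH:1]=[C:4](C)C>>CC(C)(C)[C@H:1]1[NH:9][N:8]=[CH:2][C:4]1(C)C`?

At first sight of the structures the forecaster reasoned that neither end of the alkene was electronically activated, and that the large frontier-orbital coefficient of the carbon terminus should carry the reaction.

As drawn, from left to right, this step is a 1,3-dipolar cycloaddition of a nitrile imine to an alkene.

Partner A is `[CH:2]#[N+:8][NH-:9]`, which bears C2, N8 and N9, and partner B is `C[C:4](C)=[CH:1]C(C)(C)C`, which bears C1 and C4.

The drawing can be read directly. C2 is the terminal carbon of partner A and bears one hydrogen. N8 is the central nitrogen with the formal plus charge, and N9 is the far nitrogen with the formal minus charge and one hydrogen. On partner B, C4 bears two methyl groups, while C1 bears a tert-butyl group and one hydrogen. Two bonds form, C2-C4 and N9-C1, and they close a five-membered ring of C1, N9, N8, C2 and C4. C4-C1 drops to a single bond. C2-N8, drawn triple on the left, is drawn double in the ring.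

The forecaster judged the carbon terminus to be the more reactive end of partner A, which should bring C2 in close to C4. The forecaster reasoned that the two methyl groups on C4 would still push C2-C4 out beyond the distance for a simple terminal alkene. The tert-butyl group on C1 was expected to keep N9 out at a greater distance from C1.

For the barrier, the forecaster reasoned that the electronic climb would be joined by the entropy lost when two molecules associate, and it thought the alkyl substituents would raise the cost further. The forecaster pictured the forming bonds as still long and the alkene pi bond as only partly broken, and it concluded that the transition state should be central.

Now the calculated path. The path runs in one stage. The saddle point between the two sides carries a single imaginary frequency of 381i cm-1.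

Take the carbon-carbon contact in the ring to be. The optimised structure has C2-C4 measuring 2.22 Å at the transition state. The forecast of 2.22 Å for C2-C4 is exactly the calculated value and counts as a hit.

The contact at the nitrogen end comes next, and the same structure has N9-C1 measuring 2.54 Å. The forecast of 2.48 Å for N9-C1 is 0.06 Å shorter than the calculated value and counts as a hit.

The finished ring has C2-C4 measuring 1.53 Å at the product end of the path and N9-C1 measuring 1.47 Å. The motion across the saddle point can be split between the two contacts, and of the stretching of the two forming bonds in the imaginary mode, C2-C4 makes up 77%.

How far have the bonds come at the saddle point? Charges are IAO charges and bond orders are Wiberg bond orders in the IAO basis, at B3LYP-D3(BJ)/def2-SVP. The two new contacts show a C2-C4 bond order of 0.29 at the transition state and an N9-C1 bond order of 0.21. The bonds already present in the partners stand at a C2-N8 bond order of 2.09, a C4-C1 bond order of 1.59 and an N8-N9 bond order of 1.46. Counted along the path, the two forming bonds have made 25% of their change in bond order on average. The same structure has a synchronicity of 0.83 at the transition state. Turning to where the saddle point lies on the path, the blind forecast that the transition state would be central does not hold: the transition state is early.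

The frontier orbitals of the separate molecules come next. Partner A has the HOMO of partner A at -6.5 eV at B3LYP-D3(BJ)/def2-SVP and the LUMO of partner A at -0.7 eV at B3LYP-D3(BJ)/def2-SVP. Partner B has the HOMO of partner B at -6.4 eV at B3LYP-D3(BJ)/def2-SVP and the LUMO of partner B at 0.5 eV at B3LYP-D3(BJ)/def2-SVP. Across the two pairings, the gap from the HOMO of partner A to the LUMO of partner B at B3LYP-D3(BJ)/def2-SVP, 7.0 eV, is larger than the gap from the HOMO of partner B to the LUMO of partner A at B3LYP-D3(BJ)/def2-SVP, 5.7 eV.

The charges at the saddle point complete this part of the account. Partner B has given up 0.04 e of charge at the transition state, and partner A has taken up 0.04 e of charge at the transition state. The terminal carbon C2 shows -0.21 e on C2 at the reactant end of the path and -0.14 e on C2 at the transition state. The far nitrogen N9 shows -0.40 e on N9 at the reactant end of the path and -0.39 e on N9 at the transition state.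

What remains is the energy. Here the level is B3LYP-D3(BJ)/def2-TZVP//B3LYP-D3(BJ)/def2-SVP in the gas phase, energies are told in free energy (low modes after Grimme, 1 M) and a barrier is measured from the separated molecules, save where something else is named.

What does it cost to bend each partner into its shape at the saddle point? The electronic distortion energy of partner B at B3LYP-D3(BJ)/def2-SVP in the gas phase, 6.9 kcal/mol, is smaller than that of partner A, 13.4 kcal/mol. The two bent partners then meet with an electronic interaction energy of -13.5 kcal/mol between the two distorted partners at the transition state at B3LYP-D3(BJ)/def2-SVP in the gas phase. The 13.4 kcal/mol of electronic energy to distort partner A, the 6.9 kcal/mol of electronic energy to distort partner B and the electronic interaction energy of -13.5 kcal/mol between them add up to the barrier of 6.8 kcal/mol in electronic energy above the separated molecules at B3LYP-D3(BJ)/def2-SVP in the gas phase.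

Across the whole step the calculation gives a -36.9 kcal/mol reaction energy at B3LYP-D3(BJ)/def2-TZVP//B3LYP-D3(BJ)/def2-SVP in the gas phase, in free energy (low modes after Grimme, 1 M), between the separate, relaxed molecules of the two sides.

The climb to the saddle point, the quantity asked for at the start, comes out as a 21.5 kcal/mol barrier at B3LYP-D3(BJ)/def2-TZVP//B3LYP-D3(BJ)/def2-SVP in the gas phase, in free energy (low modes after Grimme, 1 M), above the separated molecules. The blind forecast of 27.0 kcal/mol for the barrier in free energy (low modes after Grimme, 1 M) above the separated molecules at B3LYP-D3(BJ)/def2-TZVP//B3LYP-D3(BJ)/def2-SVP in the gas phase lies 5.5 kcal/mol over the calculated value. For steps of this kind the more reliable ωB97M-V/def2-TZVP puts the reaction energy about 12 kcal/mol lower than B3LYP-D3(BJ)/def2-TZVP does, which would make it about -49 kcal/mol in free energy for this step.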